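I start with the drawing. `CS/[CH:3]=[CH:4]/[CH:8]=[CH2:9].c1coc(C[CH:5]=[O:6])c1>>CS[C@H:3]1[CH:4]=[CH:8][CH2:9][O:6][C@@H:5]1Cc1ccco1` On the left I see a chain of four carbons, C3, C4, C8 and C9, with double bonds at each end of it. C3 carries a sulfur atom that bears a methyl group. C9 is a bare methylene end. The partner is an aldehyde: C5 is double-bonded to O6 and carries a hydrogen and a methylene group, and that methylene group is attached to a furan ring.

As drawn, from left to right, this step is a hetero-Diels-Alder reaction of a diene with a heterodienophile.

I commit to the bookkeeping. C3-C5 forms. C9-O6 forms. C4-C8 rises to a double bond, while C3-C4, C8-C9 and C5-O6 each drop to a single bond. The reacting atoms form a ring of six, and the transition state is exo.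

Now the open questions. How high is the barrier? Which number do I mean by that word, when one saddle point can be quoted in several ways? What happens to the number when I change the kind of energy? What happens when I change the level of theory?

I fix my terms now: unless something else is named, an energy here is an electronic energy at ωB97M-V/def2-TZVP on geometries from B3LYP-D3(BJ)/def2-SVP in the gas phase and a barrier is counted from the separated molecules. On those terms the calculation gives a barrier that comes to 25.1 kcal/mol above the separated molecules, in electronic energy at ωB97M-V/def2-TZVP//B3LYP-D3(BJ)/def2-SVP in the gas phase.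

That is my starting rung, and I walk up the kinds of energy one at a time. With the zero-point term included, I have a barrier that comes to 27.8 kcal/mol above the separated molecules, in electronic energy with zero-point energy at ωB97M-V/def2-TZVP//B3LYP-D3(BJ)/def2-SVP in the gas phase. For enthalpy, I write down a barrier that comes to 26.5 kcal/mol above the separated molecules, in enthalpy at ωB97M-V/def2-TZVP//B3LYP-D3(BJ)/def2-SVP in the gas phase.

The free energy of activation is the difference in free energy between the saddle point and the starting molecules, the quantity that enters a rate expression. Here I get a barrier that comes to 42.2 kcal/mol above the separated molecules, in free energy (harmonic, 1 atm) at ωB97M-V/def2-TZVP//B3LYP-D3(BJ)/def2-SVP in the gas phase. I switch the standard state and note a barrier that comes to 40.3 kcal/mol above the separated molecules, in free energy (harmonic, 1 M) at ωB97M-V/def2-TZVP//B3LYP-D3(BJ)/def2-SVP in the gas phase. Then I turn to the low modes, and I have a barrier that comes to 42.7 kcal/mol above the separated molecules, in free energy (low modes after Grimme, 1 atm) at ωB97M-V/def2-TZVP//B3LYP-D3(BJ)/def2-SVP in the gas phase. With both choices made, I arrive at a barrier that comes to 40.9 kcal/mol above the separated molecules, in free energy (low modes after Grimme, 1 M) at ωB97M-V/def2-TZVP//B3LYP-D3(BJ)/def2-SVP in the gas phase.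

Now I go back to electronic energy and change something else. The structures stay exactly where they are, and only the way of computing their energies changes. On the geometries optimised at B3LYP-D3(BJ)/def2-SVP, the saddle point's and those of the minima on both sides, the barrier in electronic energy above the separated molecules in the gas phase comes to 18.9 kcal/mol at B3LYP-D3(BJ)/def2-SVP, 23.7 kcal/mol at B3LYP-D3(BJ)/def2-TZVP, 17.4 kcal/mol at PBE0-D3(BJ)/def2-SVP, 22.9 kcal/mol at ωB97X-D/def2-SVP and 25.1 kcal/mol at ωB97M-V/def2-TZVP.

I take the shifts one at a time, each against the level of the geometry. First, going from B3LYP-D3(BJ)/def2-SVP to B3LYP-D3(BJ)/def2-TZVP//B3LYP-D3(BJ)/def2-SVP, in electronic energy in the gas phase, raises the barrier, counted from the separated molecules, by 4.8 kcal/mol. Next, going from B3LYP-D3(BJ)/def2-SVP to PBE0-D3(BJ)/def2-SVP//B3LYP-D3(BJ)/def2-SVP, in electronic energy in the gas phase, lowers the barrier, counted from the separated molecules, by 1.5 kcal/mol. Third, going from B3LYP-D3(BJ)/def2-SVP to ωB97X-D/def2-SVP//B3LYP-D3(BJ)/def2-SVP, in electronic energy in the gas phase, raises the barrier, counted from the separated molecules, by 4.0 kcal/mol.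

Where does the step lead? It ends in `CS[C@H:3]1[CH:4]=[CH:8][CH2:9][O:6][C@@H:5]1Cc1ccco1`, the ring with the sulfur on C3 and the furan-bearing methylene group on C5.

The step has a -14.8 kcal/mol reaction energy between the minima at the two ends of the path, in electronic energy at B3LYP-D3(BJ)/def2-SVP in the gas phase.

It also has a -18.0 kcal/mol reaction energy between the minima at the two ends of the path, in electronic energy at ωB97M-V/def2-TZVP//B3LYP-D3(BJ)/def2-SVP in the gas phase.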